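I start with what is drawn. The pentafluorophenyl member is `Fc1c(F)c(F)c([C:7]#[N+:5][S-:8])c(F)c1F.C[C:1]#[C:2]CO>>C[c:1]1[s:8][n:5][c:7](-c2c(F)c(F)c(F)c(F)c2F)[c:2]1CO`. The other member is `Fc1ccccc1[C:7]#[N+:5][S-:8].C[C:1]#[C:2]CO>>C[c:1]1[s:8][n:5][c:7](-c2ccccc2F)[c:2]1CO`. Both use the same alkyne. C1 carries the methyl group and C2 carries the hydroxymethyl group. On the other partner, C7 is bonded to N5 and N5 is bonded to S8. The aryl ring sits directly on C7. Two bonds form: C7-C2 and S8-C1. C7 is one of the atoms that gain a bond, and the varied group stands right on it. In one member the ring has five fluorines. In the other it has a single fluorine, on the position next to the ring carbon bonded to C7. Nothing else differs.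

Before any number, I ask what the structures alone would suggest. The forecaster reasoned that an alkyne with no strong acceptor would donate into the empty orbital of the dipole. It expected the pentafluorophenyl ring to lower that orbital and to make C7 more electrophilic toward C2. It thought that the same ring would also leave the dipole with less stabilisation before the reaction. The forecaster judged that any penalty from the two ortho fluorines near C7 would be small. The forecaster concluded that the pentafluorophenyl member would have the lower barrier, and it guessed a size for the gap between the two members.

The level is ωB97M-V/def2-TZVP//B3LYP-D3(BJ)/def2-SVP in the gas phase and the energies are given in electronic energy, unless something else is named; a barrier is counted from the separated molecules. The blind forecast that the pentafluorophenyl member would have the lower barrier holds: the barrier in electronic energy above the separated molecules at ωB97M-V/def2-TZVP//B3LYP-D3(BJ)/def2-SVP in the gas phase for the pentafluorophenyl member, 9.2 kcal/mol, is lower than that for the 2-fluorophenyl member, 12.2 kcal/mol. Now the margin. The blind forecast of 1.5 kcal/mol for the gap by which the pentafluorophenyl member would lie below the other, both barriers taken in electronic energy above the separated molecules at ωB97M-V/def2-TZVP//B3LYP-D3(BJ)/def2-SVP in the gas phase, came out 1.5 kcal/mol too small, which counts as a hit.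

I now go from the 2-fluorophenyl member to the pentafluorophenyl member. The barrier in electronic energy above the separated molecules at ωB97M-V/def2-TZVP//B3LYP-D3(BJ)/def2-SVP in the gas phase of the pentafluorophenyl member lies 3.0 kcal/mol below that of the 2-fluorophenyl member.

I turn to the transition states and the bonds that form in them. Bond orders are Wiberg bond orders in the IAO basis, at B3LYP-D3(BJ)/def2-SVP. The changed ring sits on C7. The bond I ask about next is C7-C2, and S8-C1 is its partner in closing the ring. I compare the two directly in the pentafluorophenyl member. At the transition state of the pentafluorophenyl member, C7-C2 and S8-C1 are about equally far along. I do the same for the 2-fluorophenyl member. S8-C1 and C7-C2 are about equally far along at the transition state of the 2-fluorophenyl member.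

Across the pair, I check how far each bond has come and how evenly the two move. The two members are about the same in the mean share of their change in bond order that the two forming bonds have made, the share of its change in bond order that C7-C2 has made, the share of its change in bond order that S8-C1 has made and the synchronicity, all at the transition state. Where on the path do the saddle points stand? The transition state is early in both members.

That leaves the end of the step, with the ring closed and the aryl group on C7. The reaction energy in electronic energy between the separate, relaxed molecules of the two sides at ωB97M-V/def2-TZVP//B3LYP-D3(BJ)/def2-SVP in the gas phase for the pentafluorophenyl member, -89.9 kcal/mol, is lower than that for the 2-fluorophenyl member, -87.2 kcal/mol.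

One check remains, on the barriers of the pair. The barrier in electronic energy above the separated molecules at B3LYP-D3(BJ)/def2-SVP in the gas phase for the pentafluorophenyl member, 5.0 kcal/mol, is lower than that for the 2-fluorophenyl member, 8.2 kcal/mol.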